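Which bonds have to be made and broken in `COC[C@H:6](C)[OH:4].C1CC1[N:3]=[CH2:8]>>COC[C:6](C)=[O:4].C1CC1[NH:3][CH3:8]`, and where does the shift of this step's barrier stand in its class?

The step drawn here, read from left to right, is an uncatalysed transfer of two hydrogens from an alcohol to an imine.

H6-C8 and H4-N3 form, and H6-C6 and O4-H4 break. The alcohol `COC[C@H:6](C)[OH:4]` supplies both hydrogens: H4 is on the hydroxyl oxygen O4, and H6 is on C6, the carbon that bears O4. Besides O4 and H6, C6 carries a methyl group and a methoxymethyl group, and it is a stereocentre as drawn. The imine `[CH2:8]=[N:3]C1CC1` has its double bond between N3 and the methylene end C8, and N3 carries a cyclopropyl group, a three-membered carbon ring. H6 passes from C6 to C8, and H4 passes from O4 to N3. C6-O4 rises to a double bond, which gives the ketone `COC[C:6](C)=[O:4]`, where C6 bears no hydrogen and is no longer a stereocentre. C8-N3 drops to a single bond, which gives the amine `[CH3:8][NH:3]C1CC1`: C8 is now a methyl carbon, and N3 bears the former H4, that methyl group and the cyclopropyl group.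

A barrier is counted from the separated molecules; no structure was relaxed in a solvent model: each such model acts on the gas-phase geometries as they are; barriers are told in electronic energy, at B3LYP-D3(BJ)/def2-SVP. In the gas phase this step's barrier is 20.5 kcal/mol; in a conductor-like polarizable continuum model of acetonitrile it is 21.1 kcal/mol, a shift of +0.6 kcal/mol with the change of medium. Among the steps counted for the class, 167 in all, the shift of the barrier has +1.3 kcal/mol as its median and +0.6 kcal/mol to +1.9 kcal/mol as the span of eight in ten; this step belongs to those counted and lies at the lower edge of that span. If a further step of this class is in question, add 1.3 kcal/mol to the value in the gas phase, and the result estimates that step's barrier in the conductor-like model of acetonitrile; the margin that goes with the estimate is 0.7 kcal/mol, the farthest that the span runs from its median; what the margin covers is the shift's spread among the counted steps, not a model's error; the margin of this class is larger than half of its median shift (0.7 kcal/mol against 1.3 kcal/mol): in eight of ten counted steps the barrier shifts the same way, by +0.6 kcal/mol at one end and +1.9 kcal/mol at the other. Taking this step as the case, 20.5 kcal/mol plus 1.3 kcal/mol is 21.8 kcal/mol; computed in the conductor-like model of acetonitrile, the barrier is 21.1 kcal/mol; the two lie 0.7 kcal/mol apart, inside the margin; with nothing added the gap would be 0.6 kcal/mol: on this step the rule does worse than leaving the barrier as it is. This step's gas-phase barrier is better taken from ωB97M-V/def2-TZVP, which on the same geometries gives 31.5 kcal/mol.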